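`Cc1ccc(/[CH:4]=[CH:9]/[O:6][CH2:5][CH:3]=[CH2:8])cc1`

Let us start with what the drawing gives us, reading along the chain from the ring end. C4 carries a para-methylphenyl ring and one hydrogen, and it is double-bonded to C9. C9 carries one hydrogen and is joined to the ether oxygen O6. On the far side of O6 stands the methylene carbon C5, then C3, which is double-bonded to the terminal methylene carbon C8. So the only substituent on the six reacting atoms is that aryl ring on C4, and the allyl part C5, C3, C8 is bare. We write the reactant on the board as `Cc1ccc(/[CH:4]=[CH:9]/[O:6][CH2:5][CH:3]=[CH2:8])cc1` and the product as `Cc1ccc([C@@H:4]([CH2:8][CH:3]=[CH2:5])[CH:9]=[O:6])cc1`.

Now we compare the two drawings. C4-C8 forms and O6-C5 breaks. C9-O6 rises to a double bond and C5-C3 rises to a double bond. C4-C9 drops to a single bond and C3-C8 drops to a single bond. In the product, C4 is a saturated carbon bearing the aryl ring, a hydrogen, the aldehyde carbon C9 and the methylene carbon C8, and C3 and C5 make up the new terminal alkene. At the transition state the reacting atoms form a ring of six atoms, in the shape of a boat.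

As drawn, from left to right, this step is a Claisen-type [3,3]-sigmatropic rearrangement of an allyl vinyl or allyl aryl ether, sulfide or amine.

Let us hear what a forecaster would say from the drawing alone. The forecaster reasoned that the boat arrangement would eclipse the ends of the two fragments. It concluded that this should add to the barrier. The forecaster thought that the aryl ring would lose its conjugation with the double bond once C4 became tetrahedral. It reasoned that the same ring could spread out any partial charge or radical character on C4. The bare allyl part should give no electronic push on the breaking side. On the sequence, the forecaster argued that O6-C5 would be the weaker bond. It reasoned that oxygen could carry the developing negative charge in the forming carbonyl. The forecaster concluded that O6-C5 would change earlier than C4-C8. The transition state should be central, and the forecaster pictured a single stage with no intermediate or shoulder along the way.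

Now we walk the path from the reactant end, with our eyes on the bond that must form and the bond that must break. Energies are given in electronic energy at B3LYP-D3(BJ)/def2-SVP in the gas phase, unless something else is named, and a barrier is counted from the minimum at the reactant end of the path. The charges are IAO charges and the bond orders are of Wiberg's kind, in the IAO basis.

We put a finger on C4-C8 and O6-C5 near the start of the stretch. At 3% of the stretch of the path in which the bonds change the electronic energy at B3LYP-D3(BJ)/def2-SVP in the gas phase is 16.7 kcal/mol above the minimum at the reactant end of the path, with C4-C8 at 2.73 Å (bond order 0.03), O6-C5 at 1.53 Å (0.84).

From that spot we move on to the top of the climb. Where does the transition state lie? The transition state comes at 37% of the stretch of the path in which the bonds change. The blind forecast that the transition state would be central holds: judged by how far the bond changes have come, the transition state is central.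

How high is that saddle? The climb to it comes out as a barrier in electronic energy above the minimum at the reactant end of the path at B3LYP-D3(BJ)/def2-SVP in the gas phase that comes to 29.2 kcal/mol. Beside it stands a barrier in electronic energy above the minimum at the reactant end of the path at ωB97M-V/def2-TZVP//B3LYP-D3(BJ)/def2-SVP in the gas phase that comes to 35.6 kcal/mol. As for the height, the blind forecast of 30.0 kcal/mol for the barrier in electronic energy above the minimum at the reactant end of the path at B3LYP-D3(BJ)/def2-SVP in the gas phase came out 0.8 kcal/mol too high, which counts as a hit.

Do the two bonds change together or one after the other? We mark on the board where each one reaches its midpoint. O6-C5 is half changed at 30% of the stretch of the path in which the bonds change, and C4-C8 is half changed at 59% of that stretch. At the transition state, C4-C8 is less advanced than O6-C5. The blind forecast that O6-C5 would change before C4-C8 along the path holds: along the path O6-C5 changes before C4-C8.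

And the outline of the whole profile, taken from one end to the other? The forecast that the path would run in one stage holds: the path has a single stage.

One more mark goes on the board, on the far side of the saddle, and we read the same two bonds there. At 96% of the stretch of the path in which the bonds change the electronic energy at B3LYP-D3(BJ)/def2-SVP in the gas phase is 3.4 kcal/mol above the minimum at the reactant end of the path, with C4-C8 at 1.68 Å (bond order 0.89), O6-C5 at 2.56 Å (0.02). At 96% of that stretch the path is not yet at its end: the energy there lies 16.1 kcal/mol above the minimum at the product end of the path. The calculation gives a reaction energy of -12.7 kcal/mol in electronic energy between the minima at the two ends of the path at B3LYP-D3(BJ)/def2-SVP in the gas phase.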